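`C=N[C:3](=O)[CH2:4][CH2:9][CH2:1]N`

Question: in the ring of four reacting atoms C1, C3, C4 and C9 at the saddle point of `C=N[C:3](=O)[CH2:4][CH2:9][CH2:1]N>>[CH2:4]=[CH2:9].C=N[C:3](=O)[CH2:1]N`, how far is the barrier of this step corrected, and what margin is kept for a further step of its class? In this step a carbon-carbon bond forms, two carbon-carbon bonds break and a carbon-carbon single bond becomes a double bond; the steps of its class, steps that start from one molecule, taken from two public data sets and computed anew, all share this pattern of bonds between the same elements. The class takes in which changing bonds share an atom and leaves out all else in a structure; in size the members go up to 10 non-hydrogen atoms.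

The reactant `C=N[C:3](=O)[CH2:4][CH2:9][CH2:1]N` is an open chain with no ring as drawn. At one end a methylene carbon is double-bonded to a nitrogen, and this nitrogen is bonded to the carbonyl carbon C3. C3 bears the doubly bonded oxygen, and its third neighbour is the methylene carbon C4. C4 is bonded to the methylene carbon C9, and C9 to the methylene carbon C1, which carries a terminal amino group. C4 and C9 bear two hydrogens each and no other group. On the reactant side, C4-C3 breaks and C1-C9 breaks. C4 and C9 depart as ethene, `[CH2:4]=[CH2:9]`, in which C4-C9 rises to a double bond. C1-C3 forms, and this new bond gives the second product, `C=N[C:3](=O)[CH2:1]N`, where the carbonyl carbon C3 is joined directly to the amino-bearing C1.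

Both barriers count from the minimum at the reactant end of the path, at B3LYP-D3(BJ)/def2-SVP in the gas phase, with geometries and harmonic frequencies of that level; in this class one molecule passes through the saddle point. To the electronic barrier is added the change in zero-point energy, the energy that a molecule's vibrations keep even at absolute zero. This step's barrier is 96.7 kcal/mol in electronic energy and 93.6 kcal/mol with zero-point energy: a correction of -3.1 kcal/mol. In the 406 steps counted for this class the median correction is -2.8 kcal/mol, four in five from -3.8 kcal/mol to -2.0 kcal/mol; this step's correction lies inside that range. A margin of 1.0 kcal/mol around the electronic barrier less 2.8 kcal/mol took in at least four in five of these steps: keep it for a further step. Here: 93.9 kcal/mol with the median correction, 93.6 kcal/mol by the calculation: 0.3 kcal/mol apart, inside the margin.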